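`N#C[C:5]([CH:2]=[CH2:7])=[CH2:8].CC(=O)[C:6]#[CH:3]`

Six reacting atoms, C7, C2, C5, C8, C3 and C6, form the ring at the saddle point of this step: `N#C[C:5]([CH:2]=[CH2:7])=[CH2:8].CC(=O)[C:6]#[CH:3]>>CC(=O)[C:6]1=[CH:3][CH2:8][C:5](C#N)=[CH:2][CH2:7]1`. Which bonds change in that ring? C7-C6 forms and C8-C3 forms, and these two new bonds close the ring of the drawn product. C7-C2 drops to a single bond, C5-C8 drops to a single bond, and C2-C5 rises to a double bond. C6-C3 is a triple bond in `[CH:3]#[C:6]C(C)=O` and a double bond in `CC(=O)[C:6]1=[CH:3][CH2:8][C:5](C#N)=[CH:2][CH2:7]1`. The cyano group stands on C5 and the acyl group on C6.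

As drawn, from left to right, this step is a Diels-Alder reaction with an alkyne as the dienophile. Turning an acyl group about its bond to the alkyne carbon can give more than one saddle point, and only one of them is given here, so its barrier is not shown to be the lowest; in a check of twelve reactions of ester and ketone alkynes (b3lyp-d3bj with def2-svp, three starts each, one group turned) two or three were found, the next about as high as the lowest on ten.

Where do the geometries come from? The saddle point and the minima on both sides were optimised at B3LYP-D3(BJ)/def2-SVP, and each other level named below is a single point on those geometries. The level is B3LYP-D3(BJ)/def2-SVP in the gas phase, the energies are given in electronic energy and a barrier is counted from the separated molecules, unless something else is named.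

What does a change of level do to the barrier? Begin with a change of basis set alone. From B3LYP-D3(BJ)/def2-SVP to B3LYP-D3(BJ)/6-31G(d)//B3LYP-D3(BJ)/def2-SVP the barrier, counted from the separated molecules, falls by 1.3 kcal/mol; both barriers are in electronic energy in the gas phase. Now comes a change of functional alone, on the same basis set. From B3LYP-D3(BJ)/def2-SVP to PBE0-D3(BJ)/def2-SVP//B3LYP-D3(BJ)/def2-SVP the barrier, counted from the separated molecules, falls by 1.6 kcal/mol; both barriers are in electronic energy in the gas phase. Two levels remain, and each differs from the geometry's own in functional and basis set alike. From B3LYP-D3(BJ)/def2-SVP to M06-2X/6-311+G(d,p)//B3LYP-D3(BJ)/def2-SVP the barrier, counted from the separated molecules, rises by 5.0 kcal/mol; both barriers are in electronic energy in the gas phase. From B3LYP-D3(BJ)/def2-SVP to ωB97X-D/6-311+G(d,p)//B3LYP-D3(BJ)/def2-SVP the barrier, counted from the separated molecules, rises by 6.0 kcal/mol; both barriers are in electronic energy in the gas phase.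

How high is the barrier itself at each level? The calculation gives the saddle point a 10.4 kcal/mol barrier in electronic energy above the separated molecules at B3LYP-D3(BJ)/def2-SVP in the gas phase. The change of basis set alone gives a 9.1 kcal/mol barrier in electronic energy above the separated molecules at B3LYP-D3(BJ)/6-31G(d)//B3LYP-D3(BJ)/def2-SVP in the gas phase. The change of functional alone gives an 8.8 kcal/mol barrier in electronic energy above the separated molecules at PBE0-D3(BJ)/def2-SVP//B3LYP-D3(BJ)/def2-SVP in the gas phase. Next comes a 15.4 kcal/mol barrier in electronic energy above the separated molecules at M06-2X/6-311+G(d,p)//B3LYP-D3(BJ)/def2-SVP in the gas phase. The remaining single point gives a 16.4 kcal/mol barrier in electronic energy above the separated molecules at ωB97X-D/6-311+G(d,p)//B3LYP-D3(BJ)/def2-SVP in the gas phase.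

And what of the whole step, from `C=CC(=C)C#N` and `C#CC(C)=O` to `CC(=O)C1=CCC(C#N)=CC1`? The computed step has a -73.9 kcal/mol reaction energy in electronic energy between the separate, relaxed molecules of the two sides at B3LYP-D3(BJ)/def2-SVP in the gas phase. In the same order of levels, next stands a -74.0 kcal/mol reaction energy in electronic energy between the separate, relaxed molecules of the two sides at B3LYP-D3(BJ)/6-31G(d)//B3LYP-D3(BJ)/def2-SVP in the gas phase. Then comes a -84.4 kcal/mol reaction energy in electronic energy between the separate, relaxed molecules of the two sides at PBE0-D3(BJ)/def2-SVP//B3LYP-D3(BJ)/def2-SVP in the gas phase. Then comes a -69.5 kcal/mol reaction energy in electronic energy between the separate, relaxed molecules of the two sides at M06-2X/6-311+G(d,p)//B3LYP-D3(BJ)/def2-SVP in the gas phase. The remaining entry is a -72.2 kcal/mol reaction energy in electronic energy between the separate, relaxed molecules of the two sides at ωB97X-D/6-311+G(d,p)//B3LYP-D3(BJ)/def2-SVP in the gas phase.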